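I start from the drawing: `Brc1ccc([C:9]#[N+:7][CH2-:1])cc1.C1CC[C:6](=[O:4])C1>>Brc1ccc([C:9]2=[N:7][CH2:1][O:4][C:6]23CCCC3)cc1`. C9 carries a para-bromophenyl ring and sits in a triple bond to N7. N7 bears a formal positive charge. C1, the methylene end beside it, bears a formal negative charge. Partner A is `[CH2-:1][N+:7]#[C:9]c1ccc(Br)cc1`, which bears C1, N7 and C9, and partner B is `[O:4]=[C:6]1CCCC1`, which bears O4 and C6. The ring of partner B has five carbons. C6 is its carbonyl carbon, with a methylene group on each side, and O4 is the oxygen on that carbon.

Now the bonds. Two bonds form: C9-C6 and C1-O4. C6-O4 drops to a single bond, and N7-C9 drops to a double bond. The step drawn here, read from left to right, is a 1,3-dipolar cycloaddition of a nitrile ylide to a carbonyl group.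

I have questions to settle. How long are the new bonds at the saddle point? Does one of them stand ahead of the other? Which partner gives electrons? What does it cost to bend each partner into shape?

I take the lengths. The saddle point shows lengths of 2.17 Å for C9-C6 and 2.22 Å for C1-O4 at the transition state. The finished ring has C9-C6 at 1.53 Å at the product end of the path and C1-O4 at 1.42 Å.

Next I need a measure of progress. Charges are IAO charges and bond orders are Wiberg bond orders in the IAO basis, at B3LYP-D3(BJ)/def2-SVP. The new bonds reach a C9-C6 bond order of 0.37 at the transition state and a C1-O4 bond order of 0.22. Beside them stand a C6-O4 bond order of 1.57 and a C1-N7 bond order of 1.56. At the transition state, C1-O4 is less advanced than C9-C6. On average the two forming bonds stand at 30% of their change in bond order at the transition state, and the transition state is early. Along the path the bonds change in one stage.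

Now the electrons. Partner A has given up 0.24 e of charge at the transition state, and partner B has taken up 0.24 e of charge at the transition state. At the methylene end I find C1 with a charge of -0.26 e at the reactant end of the path and C1 with a charge of -0.09 e at the transition state.

Energies come next, and unless something else is named, barriers are counted from the separated molecules and given in electronic energy, in the gas phase, at ωB97M-V/def2-TZVP//B3LYP-D3(BJ)/def2-SVP. What does the bending cost? The electronic distortion energy of partner B at B3LYP-D3(BJ)/def2-SVP in the gas phase, 11.6 kcal/mol, is smaller than that of partner A, 14.6 kcal/mol. I set the attraction between the partners beside those costs. The 14.6 kcal/mol of electronic energy to distort partner A, the 11.6 kcal/mol of electronic energy to distort partner B and the electronic interaction energy of -21.5 kcal/mol between them add up to the barrier of 4.7 kcal/mol in electronic energy above the separated molecules at B3LYP-D3(BJ)/def2-SVP in the gas phase.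

How high is the barrier? The calculation gives a barrier of 6.6 kcal/mol above the separated molecules, in electronic energy at ωB97M-V/def2-TZVP//B3LYP-D3(BJ)/def2-SVP in the gas phase.

Where does the step end? It closes with a reaction energy that comes to -57.8 kcal/mol between the separate, relaxed molecules of the two sides, in electronic energy at ωB97M-V/def2-TZVP//B3LYP-D3(BJ)/def2-SVP in the gas phase.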